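Question: in the step `O=[C:2](O)[O:3]N[CH:5]=[CH2:6]>>O=[C:2](O)[CH2:6][CH:5]1N[O:3]1`, which bonds change between which atoms, how high is the barrier, and what is to be allowed for on a next step of its class? In the reactant `[CH2:6]=[CH:5]N[O:3][C:2](=O)O`, C2 is the carbon of a carbonyl group that also bears a hydroxyl group and O3; O3 links C2 to a nitrogen bearing one hydrogen, and that nitrogen sits on C5 of a vinyl group, with C5 bearing one hydrogen and C6 a methylene end. In this step a carbon-carbon bond forms, a carbon-oxygen bond forms, a carbon-oxygen bond breaks and a carbon-carbon double bond becomes a single bond; the steps of its class, steps that start from one molecule, taken from a public data set and computed anew, all share this pattern of bonds between the same elements. Membership goes by the changing bonds and by which of them share an atom, not by what else the molecule bears; the largest member has 10 non-hydrogen atoms. The reactant holds no ring as drawn. Its chain runs from C2 through O3 and the nitrogen to C5 and on to C6. C2-C6 forms, joining the carbonyl carbon to the methylene end. C5-O3 forms, C2-O3 breaks, and C5-C6 drops to a single bond. At the saddle point the reacting atoms C2, O3, C5 and C6 form a ring of four atoms. New in the product `O=[C:2](O)[CH2:6][CH:5]1N[O:3]1` is a three-membered ring of C5, O3 and the nitrogen; C5 now bears C6 as its side chain, C6 is a methylene group, and C2 heads a carboxylic acid group. Gas phase, electronic energies, barriers from the minimum at the reactant end of the path; the geometries come from B3LYP-D3(BJ)/def2-SVP. This step's barrier is 71.4 kcal/mol at M06-2X/def2-TZVP and 67.7 kcal/mol at ωB97M-V/def2-TZVP: it moves by -3.7 kcal/mol. That move has a median of -2.7 kcal/mol in its class (125 steps computed alike) and runs from -3.8 kcal/mol to -1.8 kcal/mol in eight of ten: this step lies inside that span. What carries over to a next step computed alike is the barrier at M06-2X/def2-TZVP plus the class's median, with an allowance of 1.1 kcal/mol, as an estimate of the barrier at ωB97M-V/def2-TZVP: it held in eight of ten or more of these steps. For this step the sum of 71.4 kcal/mol and the median is 68.7 kcal/mol; the barrier at ωB97M-V/def2-TZVP is 67.7 kcal/mol, 1.0 kcal/mol away, within the allowance; without the median the distance is 3.7 kcal/mol. The 125 steps counted include this step.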